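As drawn, the alkene `CC(C)/[CH:5]=[CH:4]\C` carries an isopropyl group on C5 and a methyl group on C4, with one hydrogen on each of these two carbons, and the isopropyl and methyl groups lie cis across the C4-C5 double bond. Its partner `[N-:9]=[N+:6]=[O:3]` is a chain of three atoms, with O3 at one end, N9 at the other and N6 in the centre; N9 bears a negative and N6 a positive formal charge. The product side is one neutral molecule, `CC(C)[C@@H:5]1[N:9]=[N:6][O:3][C@@H:4]1C`. The step drawn here, read from left to right, is a 1,3-dipolar cycloaddition of nitrous oxide to an alkene. The new bonds are O3-C4 and N9-C5, which join the two ends of the three-atom chain to the two alkene carbons. No atom leaves its partner: C4-C5 drops to a single bond, and O3-N6 drops to a single bond. The product ring holds five atoms, O3, N6, N9, C5 and C4, and its one double bond links N9 and N6. Both formal charges are gone, and C4 and C5 are stereocentres as drawn. All energies are electronic energies in the gas phase; by reaction energy is meant the difference between the separate, relaxed molecules of the two sides; the geometries come from B3LYP-D3(BJ)/def2-SVP and stay the same at both levels. For this step the calculation gives a reaction energy of -4.0 kcal/mol at B3LYP/def2-SVP and of -9.4 kcal/mol at B3LYP-D3(BJ)/def2-SVP; that is a shift of -5.4 kcal/mol. For this class (284 counted steps), shifts run from -6.1 kcal/mol to -4.0 kcal/mol in eight cases of ten, with a median of -5.0 kcal/mol; this step, one of those counted, lies inside that span. With a further step of this class in hand, the reaction energy at B3LYP-D3(BJ)/def2-SVP is estimated as the one at B3LYP/def2-SVP less 5.0 kcal/mol; 1.1 kcal/mol is the margin (how far that span reaches from its median); the margin tells how well the one level can stand in for the other in this class, not how accurate either is. For this step the rule yields -4.0 kcal/mol less 5.0 kcal/mol, that is -9.0 kcal/mol; the calculation at B3LYP-D3(BJ)/def2-SVP has -9.4 kcal/mol; the difference, 0.4 kcal/mol, is inside the margin; the rule aside, 5.4 kcal/mol separates the value at B3LYP/def2-SVP from the value at B3LYP-D3(BJ)/def2-SVP.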